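Which of the five forming and breaking bonds has come furthest at the saddle point of this step?

I read the structures before anything else. The reactants are `C[NH:5][CH:2](C)[CH:4]=[O:9]` and `C[OH:7]`. The product is the single molecule `C[O:7][CH:2](C)[CH:4]([OH:9])[NH:5]C`. In the aldehyde, N5 is bonded to C2, and C2 is bonded to the carbonyl carbon C4. C2 also bears a methyl group. N5 bears a methyl group and a hydrogen. In the product, N5 is bonded to C4, and the methanol oxygen O7 is bonded to C2. So the amino group changes carbon and the methoxy group takes its place.

I list the changes. C4-N5 forms. C2-O7 forms. O9-H7 forms. C2-N5 breaks. O7-H7 breaks. C4-O9 drops to a single bond. Three bonds form and two break. The reacting atoms C2, C4, O9, H7, O7 close a ring of six atoms with N5 counted in.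

My questions are these. How close is N5 to each of its two carbons? Where does H7 sit between the two oxygens? How high is the climb?

The saddle point and the energies are the RGD1 data set's: electronic energies at B3LYP-D3/TZVP in the gas phase, each side as the set optimised it, each molecule on its own. The set assigned the saddle point to this reaction with a trained classifier and reports no path followed from it at a DFT level. Bond orders (Wiberg, IAO basis) and IAO charges are ours, at B3LYP-D3(BJ)/def2-SVP on the set's geometries.

I take the geometry as one picture. The optimised saddle point has 1.51 Å for C4-N5 and 1.50 Å for O9-H7 and 2.12 Å for C2-O7 and 1.05 Å for O7-H7 and 2.01 Å for C2-N5 at the transition state.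

Now the nitrogen and its two carbons. In terms of bond order, C4-N5 stands at 80% of its change in bond order, and C2-N5 stands at 61% of its change in bond order.

Next the methanol side. For the new bond to C2 and the proton's old bond, C2-O7 stands at 31% of its change in bond order, and O7-H7 stands at 30% of its change in bond order. For the proton's new bond, O9-H7 stands at 30% of its change in bond order.

I set the nitrogen bond against the proton: at the transition state, C4-N5 is further along than O9-H7. At C2 itself, at the transition state, C2-N5 is further along than C2-O7.

What of the carbonyl? The computed picture shows C4-O9 with a bond order of 1.21 at the transition state.

Where does the whole stand? Over all five, the several forming and breaking bonds have made 46% of their change in bond order on average, and the saddle point is central.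

Now the energies. The calculation finds a 43.7 kcal/mol barrier above the separate reactants. The two sides compare through a -10.1 kcal/mol reaction energy. For the way back I have a reverse barrier above the product that comes to 53.8 kcal/mol.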